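The forecaster reasoned that this step would be a cycloaddition in which a four-carbon unit and a two-carbon unit close a ring in a single event. The drawn structures show what must happen. Partner A is `[CH2:2]=[CH:8]/[CH:5]=[CH:9]/OC`, which bears C2, C5, C8 and C9, and partner B is `[CH2:6]=[CH:4]C#N`, which bears C4 and C6. In partner A the methoxy group stands on C9, and C2 is the methylene end of the chain. In partner B the cyano group stands on C4, and C6 is the methylene end. Two new bonds are needed: C2-C6 forms and C9-C4 forms, and the six reacting atoms make up the new ring, in which the methoxy and cyano groups sit on neighbouring carbons.

The forecaster argued that the methoxy group would push electron density into its partner, and that the cyano group would pull density out of the other. It reasoned that this pairing should ease the approach, while it thought that joining two molecules into one would still cost free energy. On the geometry, the forecaster held that the polarisation would make the two new bonds unequal at the saddle point. It expected C9-C4 to be the shorter contact and C2-C6 to be the longer one. The forecaster mistakenly thought that C9 would be the most nucleophilic carbon of its partner and that C4 would be the most electrophilic carbon of the other; those roles belong to the methylene ends, C2 and C6 respectively. The forecaster concluded that a reaction releasing energy should have its saddle point on the reactant side.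

The calculation locates an endo transition state with a single imaginary frequency of 478i cm-1, and the path runs in one stage. The geometry of the saddle point comes out as 2.02 Å for C2-C6 and 2.56 Å for C9-C4 at the transition state. For what follows, the bond orders are of Wiberg's kind, in the IAO basis and the charges are IAO charges, at B3LYP-D3(BJ)/def2-SVP. The calculation gives a C2-C6 bond order of 0.50 at the transition state and a C9-C4 bond order of 0.20. Expressed as progress, on average the two forming bonds stand at 35% of their change in bond order. As for the flow of electrons between the two molecules, partner A has given up 0.20 e of charge at the transition state. The frontier orbitals of the separate molecules speak to the same question: the gap from the HOMO of partner B to the LUMO of partner A at B3LYP-D3(BJ)/def2-SVP, 7.6 eV, is larger than the gap from the HOMO of partner A to the LUMO of partner B at B3LYP-D3(BJ)/def2-SVP, 4.0 eV.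

The energies come next, and the level is ωB97M-V/def2-TZVP//B3LYP-D3(BJ)/def2-SVP in the gas phase and the energies are given in free energy (harmonic, 1 M), unless something else is named; a barrier is counted from the separated molecules. The calculation gives a 30.1 kcal/mol barrier in free energy (harmonic, 1 M) above the separated molecules at ωB97M-V/def2-TZVP//B3LYP-D3(BJ)/def2-SVP in the gas phase. For the whole step it gives a reaction energy of -26.0 kcal/mol in free energy (harmonic, 1 M) between the separate, relaxed molecules of the two sides at ωB97M-V/def2-TZVP//B3LYP-D3(BJ)/def2-SVP in the gas phase. The cost of bending each molecule into its shape at the saddle point is split unevenly: the electronic distortion energy of partner A at B3LYP-D3(BJ)/def2-SVP in the gas phase, 18.1 kcal/mol, is larger than that of partner B, 10.8 kcal/mol. Against this cost the calculation sets an electronic interaction energy of -19.2 kcal/mol between the two distorted partners at the transition state at B3LYP-D3(BJ)/def2-SVP in the gas phase.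

The guesses can now be taken one by one. On the height of the climb, the blind forecast of 23.0 kcal/mol for the barrier in free energy (harmonic, 1 M) above the separated molecules at ωB97M-V/def2-TZVP//B3LYP-D3(BJ)/def2-SVP in the gas phase came out 7.1 kcal/mol too low. On the bond at the methylene ends, the blind forecast of 2.45 Å for C2-C6 at the transition state came out 0.43 Å too long. On the bond between the two substituted carbons, the forecast of 2.15 Å for C9-C4 came out 0.41 Å too short. On the place of the saddle point along the path, the blind forecast that the transition state would be early holds: the saddle point is early.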